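Which bonds have to be made and broken, and between which labelled atoms? You read them off the reaction as drawn: `C[C:2]1(O)[CH2:4][C:8](=O)[C:3]1(C)C>>C[C:2](O)=[C:3](C)C.O=[C:8]=[CH2:4]`. What changes in this step is this: two carbon-carbon bonds break and two carbon-carbon single bonds become double bonds; the class of this step holds steps that start from one molecule, taken from two public data sets and computed anew, that share one pattern of such changes with it. Membership goes by the changing bonds and by which of them share an atom, not by what else the molecule bears; the largest member has 10 non-hydrogen atoms.

What is the reactant? It is a cyclobutanone, a ring of four carbons with one ketone group. Going round the ring you meet C2, C4, C8 and C3, and C3 is bonded back to C2. C2 bears a methyl group and a hydroxyl group, and C3 bears two methyl groups. C4 is a methylene carbon, and C8 is the carbonyl carbon. Which ring bonds are lost? C2-C4 breaks and C3-C8 breaks. These two bonds share no atom, and they lie on opposite sides of the ring, which leaves you with two separate molecules. What is new in them? C2-C3 rises to a double bond, and that fragment is an enol, with its hydroxyl group on a carbon-carbon double bond. C4-C8 rises to a double bond too, and that fragment is ketene, with C8 now doubly bonded to both C4 and its oxygen. Does a bond form between atoms that were apart? None does: each new double bond stands on a pair of atoms already bonded in the ring.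

Electronic energies in the gas phase, barriers from the minimum at the reactant end of the path; both levels on geometries from B3LYP-D3(BJ)/def2-SVP. This step's barrier reads 36.9 kcal/mol at B3LYP/def2-SVP and 36.1 kcal/mol at B3LYP-D3(BJ)/def2-SVP, a move by -0.8 kcal/mol. Eight of ten of the 67 steps of its class computed alike show a move between -1.0 kcal/mol and -0.1 kcal/mol, with a median of -0.5 kcal/mol: this step lies inside that span. The class's median move is small, -0.5 kcal/mol, so it is the allowance that counts; take the barrier at B3LYP/def2-SVP of a next step computed alike and add the median of its class; the barrier at B3LYP-D3(BJ)/def2-SVP should lie within 0.5 kcal/mol of that: of the steps counted, eight of ten or more bear that out. With nothing added this step's barrier at B3LYP/def2-SVP lies 0.8 kcal/mol from the one at B3LYP-D3(BJ)/def2-SVP; the class's median brings it to 36.4 kcal/mol, which is 0.3 kcal/mol off: within the allowance. The 67 steps counted include this step.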